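Every bond stays the same on both sides of the step, and the fused aromatic groups stay whole, which turns your question, what moves here, toward a single ring. Here is the molecule: `[C@@H:3]1([CH2:4][N:5](c2cc3n(C4CC4)cc(C(O)=O)c(=O)c3cc2F)[CH2:1][CH2:7][N:2]1C=O)[c:6]1cc2c(cc1)C(C)(C)N(C2(C)C)OC`. The moving ring runs C3-C4-N5-C1-C7-N2 and returns from N2 to C3. The motion is a piperazine ring leaving its chair. We follow that motion along one computed path. Behind both geometries and energies stands OrbMol v2 (a neural network potential). Now read what sits on the ring. C1, C4 and C7 are plain methylene carbons. C3 bears one hydrogen and is bonded to C6, an aromatic carbon of an isoindoline whose nitrogen carries a methoxy group and is flanked by carbons with paired methyl groups. N2 carries a formyl group. N5 is bonded to the benzene ring of a quinolone, next to the carbon bearing fluorine, and that quinolone also holds a ketone, a carboxylic acid and a cyclopropyl group on its nitrogen. The drawing leaves four questions open. Where does C6 point in the chair? What shape does the ring reach? How deep is the puckering, and what happens at N5? What does the trip cost? In the chair, C6 on C3 is axial. A chair with an axial group need not be the lower of the ring's two chairs. From the chair the ring moves to a twist-boat. The ring's puckering amplitude is 0.53 Å in the chair, 0.55 Å in the transition structure and 0.77 Å in the twist-boat. The potential aims to copy ωB97M-V/def2-TZVPD. The angle sum at N5 reads 355° in the transition structure, against about 350° in the chair and about 350° in the twist-boat. Barriers start from the starting form, as gas-phase electronic energy. The path crosses a saddle point 9.3 kcal/mol above the start. The barrier is that of a single starting conformer. The second minimum sits 1.5 kcal/mol above the first. The twist-boat then faces a barrier of 7.8 kcal/mol for the way back. The opposite chair lies beyond this step and was not calculated.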